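`C/[CH:9]=[C:7](/O)[C:4](=[O:3])[NH:8]O`

Notes to self on the bonds that have to change. N8-C9 forms and N8-C4 breaks. The reactant is `C/[CH:9]=[C:7](/O)[C:4](=[O:3])[NH:8]O` and the product is `C[C@@H:9]([C:7](O)=[C:4]=[O:3])[NH:8]O`. Reading the reactant as drawn: N8 carries a hydroxyl group and one hydrogen, and it sits on the carbonyl carbon C4. C4 is joined to C7, which bears a hydroxyl group of its own, and C7 is double-bonded to C9, the carbon with the methyl group. In the product N8 has left C4 and now sits on C9.

The rest of the skeleton has to adjust in the same step. C7-C9 drops to a single bond. C4-C7 rises to a double bond. That leaves C4 doubly bonded on both sides, to C7 and to O3, with the hydroxyl group still on C7. C9 becomes a stereocentre holding the methyl group, a hydrogen, N8 and C7.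

At the saddle point the reacting atoms N8, C4, C7 and C9 form a ring of four atoms. The geometries, meaning the saddle point and the minima on both sides, were optimised at B3LYP-D3(BJ)/def2-SVP in the gas phase; every other level is a single point on those geometries.

Questions to keep open while reading on. How high is the barrier for moving N8 across this ring? How much does that figure move when the functional and the basis set change? What does the reaction energy do under the same change?

Convention for everything below: energies are given in electronic energy at B3LYP-D3(BJ)/def2-SVP in the gas phase, unless something else is named, and a barrier is counted from the minimum at the reactant end of the path.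

Barriers come next. The calculation gives a 68.5 kcal/mol barrier in electronic energy above the minimum at the reactant end of the path at B3LYP-D3(BJ)/def2-SVP in the gas phase. The single point with the next functional gives a 70.1 kcal/mol barrier in electronic energy above the minimum at the reactant end of the path at M06-2X/def2-TZVP//B3LYP-D3(BJ)/def2-SVP in the gas phase. The third level gives a 68.4 kcal/mol barrier in electronic energy above the minimum at the reactant end of the path at ωB97M-V/def2-TZVP//B3LYP-D3(BJ)/def2-SVP in the gas phase.

Now the reaction energies, same order of levels. The calculation gives a reaction energy of 35.1 kcal/mol in electronic energy between the minima at the two ends of the path at B3LYP-D3(BJ)/def2-SVP in the gas phase. Next comes a reaction energy of 30.6 kcal/mol in electronic energy between the minima at the two ends of the path at M06-2X/def2-TZVP//B3LYP-D3(BJ)/def2-SVP in the gas phase. The third entry is a reaction energy of 30.4 kcal/mol in electronic energy between the minima at the two ends of the path at ωB97M-V/def2-TZVP//B3LYP-D3(BJ)/def2-SVP in the gas phase.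

Finally the shifts of the barrier against the level of the geometry. According to the calculation, going from B3LYP-D3(BJ)/def2-SVP to M06-2X/def2-TZVP//B3LYP-D3(BJ)/def2-SVP, in electronic energy in the gas phase, raises the barrier, counted from the minimum at the reactant end of the path, by 1.6 kcal/mol. For the other functional, going from B3LYP-D3(BJ)/def2-SVP to ωB97M-V/def2-TZVP//B3LYP-D3(BJ)/def2-SVP, in electronic energy in the gas phase, moves the barrier, counted from the minimum at the reactant end of the path, by 0.1 kcal/mol, which counts as about the same.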